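`CO[C:6](C)=[C:9]=O.CCC[CH:7]=[O:5]>>CCC[C@H:7]1[C@:6](C)(OC)[C:9](=O)[O:5]1`

`CC[C:6](C)=[C:9]=O.CCC[CH:7]=[O:5]>>CCC[C@H:7]1[C@:6](C)(CC)[C:9](=O)[O:5]1`

One class holds both reactions shown: taken from left to right as drawn, either one is a [2+2] cycloaddition of a ketene with a carbonyl compound to a beta-lactone.

The methoxy member and the ethyl member share the same aldehyde and the same bond changes. On the left-hand side of each stand two molecules: butanal, whose carbonyl carbon C7 is double-bonded to O5, and a ketene, in which C6 is double-bonded to C9 and C9 carries a doubly bonded oxygen. C6 also bears a methyl group and the group that varies. On the right-hand side of each stands a single molecule, a beta-lactone with a four-membered ring. Its ring runs from C6 to C7, on to O5, on to C9 and back to C6, with the propyl chain on C7 and the carbonyl oxygen on C9 outside the ring. The new bonds are two: C6-C7 forms, and C9-O5 forms. C6-C9 drops to a single bond, and C7-O5 drops to a single bond, so both atom pairs stay joined. One group is changed: the methoxy member has a methoxy group on C6, attached through its oxygen, and the ethyl member has an ethyl group there, attached through carbon. On each side of both reactions this group sits directly on C6, an atom whose bonds change; on the right-hand side, C6 is a ring atom bonded to both C7 and C9.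

Lower means more negative or less positive, and a lower member is named only where the two differ by more than 1.0 kcal/mol; structures are not part of the comparison: reactants and products are those optimised at B3LYP-D3(BJ)/def2-SVP for both levels; gas phase and electronic energy are common to the four reaction energies; for both members the reaction energy is taken between the separate, relaxed molecules of the two sides, right-hand side less left-hand side.

At B3LYP/def2-SVP the methoxy member shows a reaction energy of -35.4 kcal/mol, the ethyl member one of -27.8 kcal/mol; the methoxy member's reaction energy is the lower of the two, by 7.6 kcal/mol.

The reaction energies at B3LYP-D3(BJ)/def2-SVP are -41.4 kcal/mol (the methoxy member) and -34.3 kcal/mol (the ethyl member): a difference of 7.1 kcal/mol, and the methoxy member lies lower.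

The difference, the ethyl member's reaction energy less the methoxy member's, is what a formal exchange would cost or give: the ethyl member's reaction forwards together with the methoxy member's backwards.

The methoxy member's reaction energy shifts by -6.0 kcal/mol between B3LYP/def2-SVP and B3LYP-D3(BJ)/def2-SVP; the ethyl member's shifts by -6.5 kcal/mol; that takes the difference from +7.6 kcal/mol to +7.1 kcal/mol: a change of 0.5 kcal/mol.

For 461 counted pairs from 357 reactions of the class, this change of level shifts a reaction energy by 5.4 kcal/mol and the difference within a pair by 0.9 kcal/mol, median sizes; in eight pairs out of ten the difference changes by at most 1.5 kcal/mol; for the 396 pairs that can be ranked at B3LYP/def2-SVP, the ranking at B3LYP-D3(BJ)/def2-SVP is the same in 379, reversed in none and too close to call in 17; this pair was itself counted for the class.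

If a further pair from the class is to be judged, the difference at B3LYP/def2-SVP serves as the estimate at B3LYP-D3(BJ)/def2-SVP, to within 1.5 kcal/mol eight times out of ten; of the 396 ranked pairs the ranking survives in 379; a difference changes by 0.9 kcal/mol in the median, a reaction energy on its own shifts by 5.4 kcal/mol: at least twice as much; agreement between the two settings is counted; the accuracy of either level is a separate matter.

This pair's own difference changes by 0.5 kcal/mol between the two settings, within the rule's 1.5 kcal/mol; and the methoxy member keeps the lower reaction energy from B3LYP/def2-SVP to B3LYP-D3(BJ)/def2-SVP.

How often such an estimate holds was counted on some computed cases of the class; for further cases it may hold less often.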